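The bonds to be made and broken in `C[C:8]1(C)[O:4][CH:3]=[C:5]1C1CCC1>>C[C:8](C)=[C:5](C1CCC1)[CH:3]=[O:4]` are named by four atom labels: O4, C3, C5 and C8. The step drawn here, read from left to right, is a four-electron ring opening of a 2H-oxete. On the left stands a single molecule whose four-membered ring is made up of O4, C3, C5 and C8, with O4 as the ring's oxygen and a double bond between C3 and C5. On the right stands a single molecule again, an aldehyde, with C3 as its carbonyl carbon and O4 as its carbonyl oxygen, and with a carbon-carbon double bond between C5 and C8. The one bond gone from the product side is O4-C8, the single bond that closes the ring at the saturated carbon C8. No pair of atoms is newly joined on the product side: O4-C3 rises to a double bond, C5-C8 rises to a double bond, and C3-C5 drops to a single bond. At C8 sit two methyl groups, at C5 a cyclobutyl group, and at C3 a single hydrogen. The cyclobutyl group is itself a four-membered ring, all carbon, and none of its atoms carries a label; it is joined to C5 through one ring carbon. Energies, geometries and harmonic frequencies alike come from B3LYP-D3(BJ)/def2-SVP, gas phase; for both reaction energies the reactant side's energy is taken off the product side's: a difference between the reactant and the product, each at its lowest located minimum; the class is one in which one molecule becomes another; each species counts as an ideal gas at 1 atm, 298.15 K. This step has an electronic reaction energy of -20.9 kcal/mol; in free energy it stands at -22.3 kcal/mol: a correction of -1.4 kcal/mol. The number of molecules stays the same, so translation and nearly all rotation carry over: the entropy term alone comes to -1.5 kcal/mol; the rest of the correction, +0.1 kcal/mol, is zero-point energy and thermal enthalpy. Over 14,077 computed steps of every class in which one molecule becomes another (up to 26 non-hydrogen atoms), the middle one of the corrections is 0.0 kcal/mol; four in five stay between -1.7 kcal/mol and +2.8 kcal/mol; for a step whose class is not counted, that gives: the electronic reaction energy as it stands, margin 2.8 kcal/mol. In this one class 319 steps are counted: median correction -1.3 kcal/mol, four fifths of them between -2.0 kcal/mol and -0.7 kcal/mol; this step lies inside that range. The finer rule puts the reaction energy in free energy of a further step of the class at its electronic reaction energy less 1.3 kcal/mol, margin 0.7 kcal/mol, that range's farthest reach from its median; such a margin covers the correction alone and says nothing of how accurate either reaction energy is. This step by the coarser rule: -20.9 kcal/mol unchanged, against -22.3 kcal/mol from the calculation, a gap of 1.4 kcal/mol, inside that rule's margin of 2.8 kcal/mol. With the class's median instead, -20.9 kcal/mol less 1.3 kcal/mol makes -22.2 kcal/mol, 0.1 kcal/mol away from the computed -22.3 kcal/mol, inside the class's margin of 0.7 kcal/mol; the nearer estimate is the class's.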